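Two molecules stand on the left of the scheme, and the groups on their reacting atoms can be read directly from it: `Fc1ccc([N:4]=[N+:2]=[N-:7])cc1.C[C:1]1=[CH:5]C1>>C[C@@:1]12C[C@@H:5]1[N:4](c1ccc(F)cc1)[N:2]=[N:7]2`. The step drawn here, read from left to right, is a 1,3-dipolar cycloaddition of an azide to an alkene. The azide `[N-:7]=[N+:2]=[N:4]c1ccc(F)cc1` carries a chain of three nitrogens. N4 is bonded to a benzene ring, N2 stands in the middle of the chain with a formal positive charge, and N7 is the terminal atom with a formal negative charge. The benzene ring also bears a fluorine, para to N4. The alkene `C[C:1]1=[CH:5]C1` is a three-membered carbon ring with its double bond inside the ring, between C1 and C5. C1 bears a methyl group and C5 bears one hydrogen, and both are bonded to the ring's methylene carbon. The two alkene carbons therefore differ as drawn, and so do the two end atoms of the azide chain.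

The scheme pairs these ends in one orientation, with N4 going to C5 and N7 going to C1. Two new bonds form, N4-C5 and N7-C1. N2 receives no new partner. C5-C1 drops to a single bond, and N4-N2 drops to a single bond.

What is new in the product `C[C@@:1]12C[C@@H:5]1[N:4](c1ccc(F)cc1)[N:2]=[N:7]2` is a ring that runs through C1, C5, N4, N2 and N7 and shares C5-C1 with the three-membered carbon ring, which remains. C1 now bears the methyl group and N7, C5 bears its hydrogen and N4, and N4 bears the fluorinated benzene ring and N2. The formal charges of the azide are gone, and C1 and C5 are drawn as stereocentres. Both barriers count from the separated molecules, at B3LYP-D3(BJ)/def2-SVP, with geometries and harmonic frequencies of that level, as ideal gases at 298.15 K and 1 atm each; in this class two molecules meet at the saddle point. From electronic to Gibbs free energy a barrier adds three changes: zero-point energy, thermal enthalpy, and entropy times minus the temperature. In electronic energy 9.9 kcal/mol, in free energy 22.8 kcal/mol: this reaction's correction comes to +12.9 kcal/mol. The entropy term alone comes to +12.6 kcal/mol: at the saddle point two molecules move as one unit, and free motion has turned into vibration. 470 reactions of the class are counted: their median correction is +13.9 kcal/mol, and four of five run from +12.9 kcal/mol to +15.1 kcal/mol; here it lies at the lower end of that range. A margin of 1.2 kcal/mol around the electronic barrier plus 13.9 kcal/mol took in at least four in five of these reactions: keep it for a further reaction. 9.9 kcal/mol plus 13.9 kcal/mol makes 23.8 kcal/mol; computed: 22.8 kcal/mol; the gap, 1.0 kcal/mol, lies inside the margin.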